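`F/[CH:9]=[CH:4]/[CH:8]=[CH2:5].O=C/[CH:7]=[CH:6]/C(F)(F)F`

Six carbons make up the ring of reacting atoms at the saddle point: C9, C4, C8 and C5 from the fluorinated diene `F/[CH:9]=[CH:4]/[CH:8]=[CH2:5]`, C7 and C6 from the aldehyde `O=C/[CH:7]=[CH:6]/C(F)(F)F`. The diene is s-cis there and the approach is endo. Reading the drawn structures is simple bookkeeping. C5-C7 forms and C9-C6 forms, two new bonds in the same step. C5-C8 drops to a single bond, C4-C9 drops to a single bond, and C7-C6 drops to a single bond. C8-C4 rises to a double bond. What comes out is the cyclohexene `O=C[C@@H:7]1[CH2:5][CH:8]=[CH:4][C@H:9](F)[C@H:6]1C(F)(F)F`, with the aldehyde group on C7, the trifluoromethyl group on C6 and the fluorine on C9.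

So much for the arrows. As somebody who wants to use such a result, I ask something plainer. How high is the barrier for this step? How does the number depend on the level named beside it? And what does each of these levels say about the energy set free on ring closure?

A word on conventions comes before any energy: the level is B3LYP-D3(BJ)/def2-SVP in the gas phase and the energies are given in electronic energy, unless something else is named; a barrier is counted from the separated molecules. The saddle point and the minima on both sides were optimised at that level; each further level is a single point on those structures.

At the geometry's own level the calculation finds a barrier of 7.3 kcal/mol in electronic energy above the separated molecules at B3LYP-D3(BJ)/def2-SVP in the gas phase. Keeping the order of the names, the next entry is a barrier of 17.5 kcal/mol in electronic energy above the separated molecules at B3LYP/6-31G(d)//B3LYP-D3(BJ)/def2-SVP in the gas phase. Then comes a barrier of 10.6 kcal/mol in electronic energy above the separated molecules at PBE0-D3(BJ)/def2-TZVP//B3LYP-D3(BJ)/def2-SVP in the gas phase. The fourth level yields a barrier of 11.7 kcal/mol in electronic energy above the separated molecules at ωB97X-D/def2-SVP//B3LYP-D3(BJ)/def2-SVP in the gas phase.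

Now the reaction energies, in the same order. For the geometry's own level the result is a -46.4 kcal/mol reaction energy in electronic energy between the separate, relaxed molecules of the two sides at B3LYP-D3(BJ)/def2-SVP in the gas phase. The second level has a -36.3 kcal/mol reaction energy in electronic energy between the separate, relaxed molecules of the two sides at B3LYP/6-31G(d)//B3LYP-D3(BJ)/def2-SVP in the gas phase. With the third the cyclohexene is reached with a -47.7 kcal/mol reaction energy in electronic energy between the separate, relaxed molecules of the two sides at PBE0-D3(BJ)/def2-TZVP//B3LYP-D3(BJ)/def2-SVP in the gas phase. The fourth returns a -54.0 kcal/mol reaction energy in electronic energy between the separate, relaxed molecules of the two sides at ωB97X-D/def2-SVP//B3LYP-D3(BJ)/def2-SVP in the gas phase.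

What remains is the distance of each barrier from that of the geometry's own level. In electronic energy in the gas phase, the change from B3LYP-D3(BJ)/def2-SVP to B3LYP/6-31G(d)//B3LYP-D3(BJ)/def2-SVP raises the barrier, counted from the separated molecules, by 10.2 kcal/mol. In electronic energy in the gas phase, the change from B3LYP-D3(BJ)/def2-SVP to PBE0-D3(BJ)/def2-TZVP//B3LYP-D3(BJ)/def2-SVP raises the barrier, counted from the separated molecules, by 3.2 kcal/mol. In electronic energy in the gas phase, the change from B3LYP-D3(BJ)/def2-SVP to ωB97X-D/def2-SVP//B3LYP-D3(BJ)/def2-SVP raises the barrier, counted from the separated molecules, by 4.3 kcal/mol.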